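Bonds to make and break in `O=C1CC[N+:7](=[CH2:2])[N-:5]1.CC[C:9](C)=[CH2:8]>>CC[C@@:9]1(C)[N:5]2C(=O)CC[N:7]2[CH2:2][CH2:8]1`: C2-C8 and N5-C9 form, while C2-N7 and C8-C9 each drop to a single bond.

As drawn, from left to right, this step is a 1,3-dipolar cycloaddition of an azomethine imine to an alkene.

The first molecule, `[CH2:2]=[N+:7]1CCC(=O)[N-:5]1`, is a five-membered ring of N5, N7, two methylene carbons and a carbonyl carbon, and that carbonyl carbon is bonded to N5. N7 carries the positive charge and a double bond out of the ring to the methylene end C2. N5 carries the negative charge. The second molecule, `[CH2:8]=[C:9](C)CC`, is an alkene with a bare methylene end at C8, and its other alkene carbon, C9, bears a methyl group and an ethyl group. The new carbon-carbon bond therefore joins two methylene ends, and the new carbon-nitrogen bond puts N5 on the substituted carbon. In `CC[C@:9]1(C)[CH2:8][CH2:2][N:7]2CCC(=O)[N:5]21`, a new five-membered ring of N5, N7, C2, C8 and C9 shares both nitrogens with the old ring. Both nitrogens are now neutral, and C9 is a stereocentre bearing the methyl group, the ethyl group, N5 and C8.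

The two barriers are taken from the separated molecules; one level serves throughout, B3LYP-D3(BJ)/def2-SVP in the gas phase, for geometries and harmonic frequencies too; in this class two molecules meet at the saddle point.

Vibrations keep half a quantum each even at absolute zero: the zero-point energy; its change on the way to the saddle point goes into the barrier.

For this step the calculation gives 3.1 kcal/mol in electronic energy and 4.6 kcal/mol with zero-point energy: its correction is +1.5 kcal/mol.

Among 339 steps of this class the correction runs from +1.2 kcal/mol to +1.8 kcal/mol in four cases of five, with +1.6 kcal/mol as its median; the step told here lies inside that range.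

The rule to carry over: electronic barrier plus 1.6 kcal/mol gives the barrier with zero-point energy, within 0.4 kcal/mol for at least four in five counted steps.

This step's own sum, 4.7 kcal/mol, misses the computed 4.6 kcal/mol by 0.1 kcal/mol: inside the margin.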